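I start with what is drawn. The reactant is `C/[N:7]=[C:9](/C)[C:8](N)=[O:3]`. N7 carries a methyl group and is doubly bonded to C9. C9 carries a second methyl group and is joined to C8. C8 is the carbon of an amide: it bears an amino group and the doubly bonded oxygen O3. So the chain of interest runs N7, C9, C8, O3, with a heteroatom at each end.

The product is `C[n:7]1[o:3][c:8](N)[c:9]1C`. The same four atoms now make a ring as drawn, and the substituents stay where they were. I note the one thing that must happen: N7-O3 forms. No bond breaks. I commit to that and move on.

What would one expect from the structures alone? The forecaster pictured a ring closure in which two double bonds are traded for one new single bond and one new double bond. It reasoned that the new nitrogen-oxygen bond should be weak, and that it would be paid for with a strong carbonyl double bond of an amide. The forecaster judged that the small ring should cost energy as well. The forecaster concluded that the step should be strongly endothermic, so the transition state was expected to be late. With a single bond forming, the forecaster expected no intermediate and a path in one stage. The barrier was expected to be the endothermicity plus a further cost of reorganisation.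

Now I follow the path itself. I need conventions before any number. For the energies, energies are given in electronic energy at B3LYP-D3(BJ)/def2-SVP in the gas phase, unless something else is named, and a barrier is counted from the minimum at the reactant end of the path. For the bonding, the charges are IAO charges and the bond orders are of Wiberg's kind, in the IAO basis.

I look at the two heteroatoms near the start of the stretch. How close do they stand, and what has been paid? In the calculation, at 9% of the stretch of the path in which the bonds change the electronic energy at B3LYP-D3(BJ)/def2-SVP in the gas phase is 65.6 kcal/mol above the minimum at the reactant end of the path, with N7-O3 at 2.11 Å (bond order 0.11).

Next I ask where the top is. The reacting atoms form a ring of four atoms there. On the location, the transition state comes at 51% of the stretch of the path in which the bonds change. As for N7-O3 itself, N7-O3 reaches half of its change at 44% of that stretch. The blind forecast that the transition state would be late holds: judged by how far the bond changes have come, the transition state is late.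

How high is the top? The computed path has a barrier in electronic energy above the minimum at the reactant end of the path at B3LYP-D3(BJ)/def2-SVP in the gas phase that comes to 86.2 kcal/mol. A single point on the same geometry yields a barrier in electronic energy above the minimum at the reactant end of the path at ωB97M-V/def2-TZVP//B3LYP-D3(BJ)/def2-SVP in the gas phase that comes to 86.5 kcal/mol. Regarding the height, the blind forecast of 46.0 kcal/mol for the barrier in electronic energy above the minimum at the reactant end of the path at B3LYP-D3(BJ)/def2-SVP in the gas phase lies 40.2 kcal/mol under the calculated value.

I go on to the product end and look at the same pair of atoms again. There, at 93% of the stretch of the path in which the bonds change the electronic energy at B3LYP-D3(BJ)/def2-SVP in the gas phase is 77.3 kcal/mol above the minimum at the reactant end of the path, with N7-O3 at 1.60 Å (bond order 0.88).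

One question is left: the number of stages. For the course of the path, the blind forecast that the path would run in one stage holds: the path has a single stage.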